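How high is the barrier to this ring closure, and where does the step end? We put the step on the board: `c12c(cnn1CC(C)(C2)C)-c1[c:6]c(ncc1Cl)N(C[CH:5]=[CH2:1])C(=O)[C@@H]1C[C@@H](CC1)NC(C)=O>>[C@H]1(C[C@@H](CC1)NC(=O)C)C(N1c2[c:6](c(c(Cl)cn2)-c2c3CC(C)(C)Cn3nc2)[CH2:1][CH:5]C1)=O`.

As drawn, the step is an attack of an aryl radical on an allyl group that makes a six-membered ring.

Let us read the left side slowly. C6 belongs to the pyridine ring and carries the unpaired electron. Its two ring neighbours are the carbon that bears the amide nitrogen and the carbon that bears a pyrazole ring fused to a five-membered ring with two methyl groups. The amide nitrogen carries the allyl group: a methylene attached to C5, and C5 doubly bonded to the terminal carbon C1. On the right side, C1 and C6 are bonded. Counting round the new ring, we meet C6, C1, C5, the methylene, the nitrogen and the ring carbon that bears it: six atoms. C1-C6 forms, C1-C5 turns into a single bond, and the product carries the unpaired electron on C5.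

So we ask two things of the transition state. How far apart are C1 and C6 there, and what does the double bond look like? The alkene of the reactant has a C1-C5 distance of 1.32 Å at the path's start. The computation returns C1-C6 measuring 2.32 Å in the transition state and C1-C5 at 1.35 Å at the transition state. The new ring has C1-C6 measuring 1.51 Å at the product end and C1-C5 at 1.49 Å at the product end.

Now we turn to the energies, and for these, energies are gas-phase electronic energy, measured from the reactant-side minimum. The geometries and energies were obtained with OrbMol v2, a neural network potential. What is the barrier, then? For this closure we have a 5.2 kcal/mol barrier. And where does the step end? The right side of the board comes with a reaction energy that comes to -39.4 kcal/mol from one end of the path to the other. The path started from one initial conformer. The potential approximates ωB97M-V in def2-TZVPD.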